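The question is this: for the step `C[CH:3]=[N+:5]=[N-:6].c1cc([C:1]#[CH:9])ccn1>>C[C@@H:3]1[N:5]=[N:6][C:1](c2ccncc2)=[CH:9]1`, how high is the barrier, how long are the forming bonds at the transition state, and where on the path does that transition state stand?

The forecaster could see the structures, the bonds that change, the level, the medium and what was asked; it could see no number of the calculation. On the left stand two separate molecules, and on the right stands one. C3 carries a methyl group and is joined to N5, and N5 is joined to N6. N5 bears the formal positive charge and N6 the formal negative one. C1 carries the pyridine ring and is joined to the terminal carbon C9 by a triple bond. Two bonds form, C3-C9 and N6-C1, so a five-membered ring closes. C3-N5 drops to a single bond. In the product C3 is a saturated ring carbon with the methyl group, N5 and N6 are joined by a double bond, and so are C1 and C9.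

As drawn, from left to right, this step is a 1,3-dipolar cycloaddition of a diazo compound to an alkyne.

Partner A is `C[CH:3]=[N+:5]=[N-:6]`, which bears C3, N5 and N6, and partner B is `[CH:9]#[C:1]c1ccncc1`, which bears C1 and C9.

The forecaster reasoned that the main orbital interaction would run from the highest occupied orbital of partner A, largest at C3, into the lowest unoccupied orbital of partner B, largest at C9. It reasoned that the pyridine ring would pull density toward the substituted end of the triple bond. From this the forecaster expected C3-C9 to lead and be shorter at the transition state, and it expected N6-C1 to lag and be longer. The forecaster judged that the methyl group on C3 and the pyridine ring on C1 would make a favourable polar match. It thought that this match should lower the barrier somewhat. It thought that the stiffness of the triple bond and the bending of partner A would work the other way. It argued that two pi bonds would become two sigma bonds and that a conjugated ring would form. It concluded that the step would be strongly exothermic, so the transition state should be early and both forming bonds should be long. From all this the forecaster inferred a value for the barrier and a length for each of the two forming bonds.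

The calculation locates a saddle point with a single imaginary frequency of 429i cm-1. The path runs in one stage. At this saddle point the reacting atoms form a ring of five atoms. The optimised structure has C3-C9 at 2.17 Å at the transition state. The forecast of 2.22 Å for C3-C9 is 0.05 Å longer than the calculated value and counts as a hit. For the other forming bond the same geometry has N6-C1 at 2.55 Å. The forecast of 2.62 Å for N6-C1 is 0.07 Å longer than the calculated value and counts as a hit. The path closes with C3-C9 at 1.49 Å at the product end of the path and N6-C1 at 1.44 Å.

How far have the bonds come at the saddle point? Here by bond order is meant the Wiberg bond order in the IAO basis, by charge the IAO charge, at B3LYP-D3(BJ)/def2-SVP. The structure carries C3-C9 with a bond order of 0.33 at the transition state and N6-C1 with a bond order of 0.17. It also carries C3-N5 with a bond order of 1.29, C9-C1 with a bond order of 2.52 and N5-N6 with a bond order of 2.33. In terms of progress, C3-C9 stands at 32% of its change in bond order, and N6-C1 stands at 16% of its change in bond order. On average the two forming bonds stand at 24% of their change in bond order. The blind forecast that the transition state would be early holds: the saddle point is early. As to the sequence, along the path N6-C1 lags behind C3-C9. In the motion across the saddle point, of the stretching of the two forming bonds in the imaginary mode, C3-C9 makes up 75%.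

Now the energies: unless something else is named, barriers are counted from the separated molecules and given in electronic energy, in the gas phase, at ωB97M-V/def2-TZVP//B3LYP-D3(BJ)/def2-SVP. The whole step comes to a reaction energy of -60.1 kcal/mol at ωB97M-V/def2-TZVP//B3LYP-D3(BJ)/def2-SVP in the gas phase, in electronic energy, between the separate, relaxed molecules of the two sides. Split into the cost of bending the partners and what their contact returns, the 12.8 kcal/mol of electronic energy to distort partner A, the 7.6 kcal/mol of electronic energy to distort partner B and the electronic interaction energy of -11.6 kcal/mol between them add up to the barrier of 8.8 kcal/mol in electronic energy above the separated molecules at B3LYP-D3(BJ)/def2-SVP in the gas phase. A change of medium is the next question: at B3LYP-D3(BJ)/def2-SVP, in electronic energy, the SMD (solvation model based on density) continuum model of acetonitrile in place of the gas phase lowers the barrier, counted from the separated molecules, by 1.4 kcal/mol. Back in the gas phase, the height of the barrier can be read across several methods: with the saddle point and the minima on both sides kept as optimised at B3LYP-D3(BJ)/def2-SVP, the barrier in electronic energy above the separated molecules in the gas phase comes to 8.8 kcal/mol at B3LYP-D3(BJ)/def2-SVP, 7.5 kcal/mol at B3LYP-D3(BJ)/6-31G(d), 7.9 kcal/mol at PBE0-D3(BJ)/def2-SVP, 9.2 kcal/mol at PBE0-D3(BJ)/def2-TZVP and 12.5 kcal/mol at ωB97M-V/def2-TZVP. The blind forecast of 11.0 kcal/mol for the barrier in electronic energy above the separated molecules at ωB97M-V/def2-TZVP//B3LYP-D3(BJ)/def2-SVP in the gas phase lies 1.5 kcal/mol under the calculated value and counts as a hit.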